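Here is the problem as it is set. Take the step `C[C:6](C)=[CH2:3].C[C:2](=O)[NH2:5]>>C[C:2](=O)[CH2:3][C:6](C)(C)[NH2:5]`, in which `C=C(C)C` and `CC(N)=O` give the single product `CC(=O)CC(C)(C)N`. How high is the barrier, and what is the reaction energy? The convention for the answer: barriers are counted from the separate reactants, each as the data set optimised it on its own; unless something else is named they are given in electronic energy, in the gas phase, at B3LYP-D3/TZVP. The RGD1 data set gives the energies, at B3LYP-D3/TZVP; ours, on the set's geometries, are the bond orders and charges, at B3LYP-D3(BJ)/def2-SVP; the set assigned the saddle point to this reaction with a trained classifier, and it reports no path followed from it at a DFT level.

Now the solution, and you begin with the drawn structures. What changes? In the amide, the carbonyl carbon C2 carries the nitrogen N5. In the alkene, the methylene carbon C3 is doubly bonded to C6, which carries two methyl groups. In the product, C2 is bonded to C3, and N5 sits on C6. So C2-C3 forms, N5-C6 forms, and C2-N5 breaks. The alkene bond C6-C3 drops to a single bond. How many atoms take part? Four, and at the transition state they form a ring of four atoms.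

What would you guess from the structures alone? A forecaster who saw no number reasoned as follows. The forecaster judged a four-membered arrangement to be costly, since the overlap between the forming and breaking bonds should be poor. It reasoned that the amide bond should be stiffened by the nitrogen lone pair, and that the alkene double bond would have to be given up as well. On the other side, the forecaster thought that the two methyl groups on C6 would support positive character there. It expected the nitrogen to reach C6 ahead of the carbonyl carbon reaching C3. From this the forecaster inferred that the new bond to nitrogen should be the shorter of the two new contacts at the transition state, and that the new bond between the carbons should be the longer one.

How does the ring look in the calculation? The saddle point shows lengths of 1.86 Å for C2-C3 and 2.04 Å for N5-C6 and 1.57 Å for C2-N5 at the transition state. The guess that the new bond to nitrogen would be the shorter of the two new contacts does not hold. On the carbon-carbon contact: the forecast of 2.25 Å for C2-C3 is 0.39 Å longer than the calculated value. On the contact to nitrogen: the forecast of 2.00 Å for N5-C6 is 0.04 Å shorter than the calculated value and counts as a hit.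

Lengths of different kinds of bond are awkward to set side by side, so you turn to bond orders. A word on terms: by bond order is meant the Wiberg bond order in the IAO basis, by charge the IAO charge, at B3LYP-D3(BJ)/def2-SVP on the data set's geometries. How far has each bond come? On the two new bonds: C2-C3 has made 56% of its change in bond order at the transition state, and N5-C6 has made 38% of its change in bond order. For the amide bond, C2-N5 has made 34% of its change in bond order. Set against each other: at the transition state, N5-C6 is less advanced than C2-C3. So the guess that the nitrogen would reach C6 ahead of the carbonyl carbon reaching C3 does not hold. The alkene bond shows a C6-C3 bond order of 1.23 at the transition state. Where does the saddle point stand as a whole? On average the three forming and breaking bonds stand at 42% of their change in bond order, and the saddle point is central.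

Is the ring polarised? On the alkene atoms the calculation gives a charge of 0.21 e on C6 at the transition state and a charge of -0.39 e on C3. On the amide atoms it gives a charge of 0.42 e on C2 and a charge of -0.50 e on N5.

Now the energies, which are what was asked. For the climb the calculation gives a barrier of 53.9 kcal/mol in electronic energy at B3LYP-D3/TZVP in the gas phase (above the separate reactants, each as the data set optimised it on its own). On the barrier: the blind forecast of 50.0 kcal/mol for the barrier in electronic energy at B3LYP-D3/TZVP in the gas phase (above the separate reactants, each as the data set optimised it on its own) lies 3.9 kcal/mol under the calculated value. And the balance between the two sides? The calculation gives a -3.4 kcal/mol reaction energy in electronic energy at B3LYP-D3/TZVP in the gas phase (between the molecules of the two sides, each as the data set optimised it on its own). For the way back it gives a 57.3 kcal/mol reverse barrier in electronic energy at B3LYP-D3/TZVP in the gas phase (above the product as the data set optimised it on its own).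

Answer: a barrier of 53.9 kcal/mol in electronic energy at B3LYP-D3/TZVP in the gas phase (above the separate reactants, each as the data set optimised it on its own); a reaction energy of -3.4 kcal/mol in electronic energy at B3LYP-D3/TZVP in the gas phase (between the molecules of the two sides, each as the data set optimised it on its own).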